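Question: for the step `O=[C:9]1[CH2:5][CH2:1][C@@H:7]1c1ncco1>>O=[C:9]=[CH2:5].c1coc([CH:7]=[CH2:1])n1`, which bonds change, how high is the barrier, and where on the path does the transition state lie?

Answer. The reactant `O=[C:9]1[CH2:5][CH2:1][C@@H:7]1c1ncco1` is drawn as a four-membered carbocycle with a ketone in the ring and a heterocycle on it. The carbonyl oxygen sits on C9. C5 is a methylene group next to that carbonyl carbon, and C1 is a second methylene group, bonded to C5 and C7. C7 is bonded to C9 and C1, carries one hydrogen, and bears the oxazole ring, attached through the ring carbon that lies between nitrogen and oxygen. So C9 and C7 are the two substituted ring positions, and they are neighbours.

Comparing the two sides of the arrow, two bonds break: C5-C1 breaks and C7-C9 breaks. C5-C9 rises to a double bond in the ketene `[CH2:5]=[C:9]=O`, which keeps the oxygen on C9. C1-C7 rises to a double bond in the vinyl group of `[CH2:1]=[CH:7]c1ncco1`, which keeps the oxazole ring on C7. As drawn, from left to right, this step is a [2+2] cycloreversion of a cyclobutanone to a ketene and an alkene.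

From the structures alone one would expect the two breaking bonds to differ. The forecaster reasoned that cleaving C7-C9 would put partial radical character on C9 and C7. It reasoned that C7 would share this character with the oxazole ring. Cleaving C5-C1 should instead leave an unstabilized primary center at C1. The forecaster concluded that C7-C9 should be the weaker bond and should stretch and break first. C5-C1 would follow once the pi systems of the ketene and the vinyl group began to form. The forecaster pictured a path in two stages along one saddle. The forecaster expected the transition state to stand at a central position on the path. For the height, the forecaster argued that two strong carbon-carbon bonds would have to break and that the ketene would be a high-energy product. It expected the oxazole ring at C7 to lower the cost somewhat, and it guessed a figure for the barrier from these considerations.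

Now to the calculation, where two conventions apply. Barriers are counted from the minimum at the reactant end of the path; unless something else is named they are given in electronic energy, in the gas phase, at B3LYP-D3(BJ)/def2-SVP. By bond order is meant the Wiberg bond order in the IAO basis.

Follow the reaction from the reactant end and keep watching the two ring bonds that break. Where do C5-C1 and C7-C9 stand at the first point to look at? At 23% of the stretch of the path in which the bonds change the electronic energy at B3LYP-D3(BJ)/def2-SVP in the gas phase is 32.4 kcal/mol above the minimum at the reactant end of the path, with C5-C1 at 2.02 Å (bond order 0.79), C7-C9 at 1.63 Å (0.82).

The next thing to locate is the saddle point of the path. Where does it lie? The transition state lies at 55% of the stretch of the path in which the bonds change. The blind forecast that the transition state would be central holds: judged by how far the bond changes have come, the transition state is central.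

How high is that saddle point? For the climb to it the calculation finds a 49.1 kcal/mol barrier in electronic energy above the minimum at the reactant end of the path at B3LYP-D3(BJ)/def2-SVP in the gas phase. Beside it stands a 53.6 kcal/mol barrier in electronic energy above the minimum at the reactant end of the path at ωB97M-V/def2-TZVP//B3LYP-D3(BJ)/def2-SVP in the gas phase. On the height, the blind forecast of 52.0 kcal/mol for the barrier in electronic energy above the minimum at the reactant end of the path at B3LYP-D3(BJ)/def2-SVP in the gas phase came out 2.9 kcal/mol too high.

Do the two ring bonds change together or one after the other? C5-C1 reaches half of its change at 47% of the stretch of the path in which the bonds change, and C7-C9 reaches half of its change at 56% of that stretch. As for the sequence, the blind forecast that C7-C9 would change before C5-C1 along the path has the numbers leaning against it: they put C5-C1 ahead, though not by enough on every measure for a firm call.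

The shape of the path comes next. The forecast that the path would run in two stages does not hold: the path has a single stage.

One more point lies past the saddle point, and the same two ring bonds are the ones to look at there. At 73% of the stretch of the path in which the bonds change the electronic energy at B3LYP-D3(BJ)/def2-SVP in the gas phase is 43.1 kcal/mol above the minimum at the reactant end of the path, with C5-C1 at 2.47 Å (bond order 0.13), C7-C9 at 2.13 Å (0.21). The point at 73% of that stretch is not the path's end: its energy stands 24.5 kcal/mol above the minimum at the product end of the path. The whole step carries a reaction energy in electronic energy between the minima at the two ends of the path at B3LYP-D3(BJ)/def2-SVP in the gas phase that comes to 18.6 kcal/mol.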